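Let us begin with the drawn structures on the board: `c1ccccc1/[CH:8]=[CH:7]/C(=O)C(NC1CC1)=O.[CH:5]1[CH:2]=[CH:1]C[CH:3]=1.c1ccccc1Nc1c(c(c1=O)=O)Nc1ccccc1>>[CH:5]1[C@@H:3]2C[C@@H:1]([C@@H:8](c3ccccc3)[C@@H:7]2C(=O)C(NC2CC2)=O)[CH:2]=1.c1cccc(c1)Nc1c(c(c1=O)=O)Nc1ccccc1`. As drawn, the step is a Diels-Alder reaction of an unsaturated carbonyl compound with a squaramide beside it. We read the substrate from left to right. An amide carbonyl with a cyclopropyl group on its nitrogen is bonded to a ketone carbonyl. That ketone carbon carries C7, C7 is double-bonded to C8, and C8 bears a phenyl group. In the cyclopentadiene, C1 is double-bonded to C2, C5 is double-bonded to C3, and a methylene group links C1 and C3. The diphenylsquaramide stands unchanged on both sides of the arrow. In the product, C8-C1 and C7-C3 are new bonds. C7-C8, C1-C2 and C5-C3 each drop to a single bond, and C2-C5 rises to a double bond.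

Before any number, we take up a forecast. The forecaster was given the drawings, the bonds that change, the method and the questions, but no number. The forecaster reasoned that the ketone beside C7 would be strongly activated by the neighbouring amide carbonyl. It thought C8 would be the electrophilic end of an electron-poor alkene. The diene should therefore attack C8 first and push charge into the dicarbonyl unit. The forecaster expected C8-C1 to be clearly more advanced than C7-C3 in the transition state. The phenyl group on C8 should temper that imbalance and leave its direction intact. The forecaster argued that the two nitrogen-hydrogen groups of the squaramide would bind the dicarbonyl oxygens and increase the imbalance. For the barrier, the forecaster reasoned from cyclopentadiene with a simple enone. It judged that the phenyl group on C8 would raise the barrier, and that the second carbonyl and the squaramide would lower it. The forecaster assumed that counting from pre-associated partners would give a larger barrier than counting from separated species.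

Now we turn to the calculation. The neural network potential OrbMol v2 gave both energies and geometries. The potential approximates ωB97M-V with def2-TZVPD. Energies and geometries both include a correction from a small network taught on like steps at the potential's target DFT level. Counting starts at the starting minimum, in gas-phase electronic energy; at the reactant end the molecules lie together as one complex.

How high is the step? The computation yields a 17.1 kcal/mol barrier. The blind forecast of 14.0 kcal/mol for the barrier lay 3.1 kcal/mol too low. For the step as a whole we write down a -12.5 kcal/mol reaction energy between the path's two minima, with the products together as one complex. Only one starting arrangement and conformer of the partners was followed.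

Next we look at the bonds themselves. Wiberg bond orders were taken from GFN2-xTB. The saddle point shows C7-C8 with a bond order of 1.30 in the transition structure, and beside it C1-C2 with a bond order of 1.35. In the same structure the diene carbons have C2-C5 with a bond order of 1.37 and C5-C3 with a bond order of 1.55. The new bonds there carry C8-C1 with a bond order of 0.49 and C7-C3 with a bond order of 0.14.

For distances, we note the product on the board: it has C8-C1 at 1.57 Å at the path's product end and C7-C3 at 1.59 Å at the path's end. Turning to the saddle point, we find C8-C1 measuring 1.94 Å in the transition state. The guess of 2.09 Å for C8-C1 proved 0.15 Å too long. The other new bond stands with C7-C3 at 2.61 Å in the transition structure. The forecast of 2.58 Å for C7-C3 came out 0.03 Å too short. The drawing leaves out a hydrogen bond from a hydrogen on nitrogen of the diphenylsquaramide to a carbonyl oxygen (two bonds from C7), present at all three points. The drawing leaves out a hydrogen bond from another hydrogen on nitrogen of the diphenylsquaramide to a carbonyl oxygen (two bonds from C7), present at all three points. The carbonyl group on the alkene lies under the diene (endo), and the other approach is not told here.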